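Student: Which bonds change when this nitrile oxide meets this alkene, and how high is the barrier?

Tutor: Read the groups off the drawing, `Br[C:9]#[N+:7][O-:4].CO/[CH:6]=[CH:8]/[N+](=O)[O-]>>CO[C@H:6]1[C:9](Br)=[N:7][O:4][C@@H:8]1[N+](=O)[O-]`: C9 carries a bromine atom, C6 a methoxy group and C8 a nitro group, with one hydrogen on each of C6 and C8. The step drawn here, read from left to right, is a 1,3-dipolar cycloaddition of a nitrile oxide to an alkene. The nitrile oxide is a chain of bromine, C9, N7 and O4, with a triple bond C9-N7, a formal positive charge on N7 and a formal negative charge on O4. The alkene has its double bond between C6 and C8. Two bonds form: C9-C6 puts the nitrile oxide carbon on the carbon with the methoxy group, and O4-C8 puts the oxygen on the carbon with the nitro group. C6-C8 drops to a single bond. C9-N7 is drawn as a double bond in the product, where N7 and O4 carry no formal charge. The product's ring has five members: C6, C9, N7, O4 and C8. Every barrier is taken from the separated molecules; the geometries are those optimised in the gas phase, and a solvent model enters by single-point energies on them; all barriers rest on electronic energies from B3LYP-D3(BJ)/def2-SVP. In the gas phase this step's barrier is 10.1 kcal/mol; in a conductor-like polarizable continuum model of toluene it is 11.4 kcal/mol: the change of medium shifts the barrier by +1.3 kcal/mol. Looking at all 1,540 counted steps of this class, the shift of the barrier has +0.9 kcal/mol as its median and +0.5 kcal/mol to +1.5 kcal/mol as the span of eight in ten; this step, itself counted, lies within that span. With a further step of the class in view, add 0.9 kcal/mol to the value in the gas phase, and the result estimates that step's barrier in the conductor-like model of toluene; that estimate has a margin of 0.6 kcal/mol, the farthest that the span runs from its median; no error of a continuum model is in that margin, only the spread of the shift; at 0.6 kcal/mol the margin is over half of the median's 0.9 kcal/mol: the rule says which way the barrier shifts rather than how far. For the step at hand, 10.1 kcal/mol plus 0.9 kcal/mol gives 11.0 kcal/mol; the barrier computed in the conductor-like model of toluene is 11.4 kcal/mol, a distance of 0.4 kcal/mol, inside the margin; without the 0.9 kcal/mol of the rule the gap is 1.3 kcal/mol.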